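`O=C1C[N:1](CCC[CH2:9][Br:6])[C@H](C(=O)N[C@@H](CC(C)C)CN2C[C@H](CC(C)C)NC(=O)C2)C1`

The question is what barrier and what lengths of N1-C9 and C9-Br6 belong to the step `O=C1C[N:1](CCC[CH2:9][Br:6])[C@H](C(=O)N[C@@H](CC(C)C)CN2C[C@H](CC(C)C)NC(=O)C2)C1>>[CH2:9]1CCC[N+:1]12CC(C[C@H]2C(N[C@H](CN1CC(=O)N[C@@H](CC(C)C)C1)CC(C)C)=O)=O.[Br-:6]`.

The forecaster reasoned that a neutral molecule becoming an ion pair in the gas phase should build up charge separation with only internal stabilisation. It pictured N1 attacking C9 from the back. The forecaster expected the four-carbon tether to help, since little entropy should be lost in the five-membered closure. Against this, the forecaster judged N1 to be a weakened nucleophile, since the ketone group in its ring and the neighbouring carboxamide should withdraw electron density. The forecaster reasoned that amide hydrogens could reach the departing bromine. That contact should offset much of the penalty for charge separation. Part of that contact might be present in the reactant, which would reduce the gain. From this balance the forecaster guessed a barrier. It expected C9-Br6 to be stretched well beyond its normal length at the transition state. It reasoned that N1-C9 should be fairly short there, since the ring constraint and the departing ion in the gas phase would demand strong participation by N1.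

As drawn, the step is a ring closure in which an amine drives out bromide from its own chain.

In the reactant, C9 carries Br6 on the chain from N1. In the product, N1 bears a positive charge and bromide stands apart as an ion. N1-C9 forms and C9-Br6 breaks.

The origin of the energies and coordinates is a neural network potential named OrbMol v2. Barriers count from the path's first minimum, as gas-phase free energy (Grimme's treatment of low modes, 298 K, 1 atm).

The calculation yields a 25.1 kcal/mol barrier. The blind forecast of 24.0 kcal/mol for the barrier turned out 1.1 kcal/mol too low. The balance of the step is a reaction energy of -9.7 kcal/mol, from start to end of the path, where the products lie together as an ion pair. A single initial conformer stands behind the barrier.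

Now the two changing bonds. GFN2-xTB provided the bond orders, of Wiberg's kind. The saddle point has a bond order of 0.34 for N1-C9 in the transition structure and a bond order of 0.53 for C9-Br6.

For the bond to bromine, the optimised reactant has a C9-Br6 length of 1.95 Å at the reactant end. The transition state shows a C9-Br6 length of 2.54 Å at the transition state. The guess of 2.55 Å for C9-Br6 came out 0.01 Å too long.

For the new bond, the product has an N1-C9 length of 1.50 Å at the product end of the path. The saddle point geometry has an N1-C9 distance of 2.02 Å at the saddle. The guess of 2.03 Å for N1-C9 lay 0.01 Å too long. The potential approximates ωB97M-V in def2-TZVPD.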